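Start at the reactant end of the path, before any bond has started to change. The whole step as drawn, for reference: `O=[C:1]1[CH:9]=[C:6](c2ccccc2)[C@H:8]1Br>>O=[C:1]=[CH:9]/[C:6](c1ccccc1)=[CH:8]\Br`. As drawn, from left to right, this step is an electrocyclic ring opening of a cyclobutenone to a vinylketene.

Walk round the reactant so the labels stick. It has one four-membered carbon ring, plus a phenyl ring hanging off it, and the four-membered ring reads C1, C9, C6, C8, then back to C1. C1 is the carbonyl carbon: it carries the oxygen by a double bond, outside the ring, and it has no hydrogen. C9 is a ring carbon with one hydrogen, joined to C6 by the ring's double bond. C6 has no hydrogen and carries the phenyl group. C8 is the fourth ring atom, with one hydrogen and one bromine, and single bonds to C6 and C1. It is the one stereocentre of the reactant, drawn with a defined configuration.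

Note to self on what sits where: phenyl on C6, bromine on C8, oxygen on C1, and C9 carries only its hydrogen. C6 and C8 are neighbours, so the phenyl group and the bromine stand on adjacent ring atoms. C8 is also a neighbour of C1, so the bromine-bearing carbon is attached directly to the carbonyl carbon.

Now the bonds, one at a time. C1-C8 breaks; that is the one bond lost, and no new bond forms anywhere in this step. C1-C9 rises to a double bond. C6-C8 rises to a double bond. C9-C6 drops to a single bond. One molecule goes in and one comes out, with every atom kept.

Read the product along its chain: oxygen double-bonded to C1, C1 double-bonded to C9, C9 single-bonded to C6, C6 double-bonded to C8. C9 keeps its hydrogen, C6 keeps the phenyl group, and C8 keeps its hydrogen and its bromine. C1 has three neighbours in the reactant and two in the product, the oxygen and C9. C8 has four neighbours in the reactant and three in the product, so its stereocentre is gone, and the product is drawn with a defined configuration at its new carbon-carbon double bond between C6 and C8. The bond to bromine and the bond to phenyl stand unchanged on both sides of the arrow.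

At B3LYP-D3(BJ)/def2-SVP in the gas phase: electronic energies, counted from the minimum at the reactant end of the path; a bond's progress is the share made of its change in Wiberg bond order between the path's two ends. 31.8 kcal/mol is the barrier, +1.3 kcal/mol the reaction energy. The saddle point has C1-C8 at 2.17 Å (bond order 0.38). 62%: so far the breaking bond has come at the saddle point; over 632 steps of the class, computed alike, the median is 59%, and the middle eight tenths run from 56% to 63%: this step lies at the upper edge of that span, within a point of its end. Of these steps the half with a reaction energy of -1.5 kcal/mol or under has its saddle points at a median of 58%, the other half at 60%: in this class the bonds have come less far at the saddle points of the steps with the lower reaction energies; this step is of the half with the higher reaction energies. Its class beside two others computed alike, in the order of their median reaction energies; each gives that median and the median of how far the bonds have come at the saddle points: an addition of a singlet carbene to an alkyne (a cyclopropene forms), 45 steps: -66.8 kcal/mol, 26%; a ring closure of an alpha-diazoimine to a 1,2,3-triazole, 54 steps: -22.4 kcal/mol, 20%; this step's class, 632 steps: -1.5 kcal/mol, 59%. In this step's class the bonds have come within 4 points of the class's median in eight of ten or more of the steps: so much to allow for on a next step of the class; less far the lower that next step's reaction energy.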